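The dienophile `CO/[CH:4]=[CH:1]/[N+](=O)[O-]` is the same in both reactions, with a methoxy group on C4 and a nitro group on C1, each on an atom that gains a bond. The diene `C/[CH:3]=[CH:2]/[CH:6]=[CH2:5]` of the methyl member has its methyl group on the terminal carbon C3, and its other terminus, C5, is a methylene end with no group on it. In the diene `CO/[CH:3]=[CH:2]/[CH:6]=[CH2:5]` of the methoxy member, a methoxy group stands on C3 in place of the methyl group, and nothing else differs. The reaction as drawn for the methyl member is `C/[CH:3]=[CH:2]/[CH:6]=[CH2:5].CO/[CH:4]=[CH:1]/[N+](=O)[O-]>>CO[C@H:4]1[C@@H:3](C)[CH:2]=[CH:6][CH2:5][C@@H:1]1[N+](=O)[O-]`. Two bonds form, C5-C1 and C3-C4, and a six-membered ring closes. C6-C2 rises to a double bond, while C5-C6, C2-C3 and C1-C4 each drop to a single bond. The varied group thus sits directly on a reacting atom, and the new bond at that atom leads to the carbon bearing the methoxy group of the dienophile.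

From the structures one would expect the oxygen lone pair of a methoxy group on C3 to donate better than a methyl group could. The forecaster reasoned that this stronger donor would raise the occupied frontier orbital of the diene and narrow the orbital gap between the partners. It expected some repulsion between the two neighbouring methoxy groups in the forming ring. It judged that this penalty would weigh less than the electronic gain. The forecaster concluded that the methoxy member would have the lower barrier, and it guessed a clear gap between the two.

The setting, unless another is named: electronic energy, ωB97M-V/def2-TZVP//B3LYP-D3(BJ)/def2-SVP, the gas phase, with a barrier measured from the separated molecules. The blind forecast that the methoxy member would have the lower barrier holds: the barrier in electronic energy above the separated molecules at ωB97M-V/def2-TZVP//B3LYP-D3(BJ)/def2-SVP in the gas phase for the methyl member, 22.7 kcal/mol, is higher than that for the methoxy member, 21.1 kcal/mol. In the calculation, the barrier in electronic energy above the separated molecules at ωB97M-V/def2-TZVP//B3LYP-D3(BJ)/def2-SVP in the gas phase of the methoxy member lies 1.6 kcal/mol below that of the methyl member. On the size of that gap, the blind forecast of 2.5 kcal/mol for the gap by which the methoxy member would lie below the other, both barriers taken in electronic energy above the separated molecules at ωB97M-V/def2-TZVP//B3LYP-D3(BJ)/def2-SVP in the gas phase, came out 0.9 kcal/mol too large, which counts as a hit.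

Both paths pass through an exo transition state in which the reacting atoms form a ring of six. Charges are IAO charges and bond orders are Wiberg bond orders in the IAO basis, at B3LYP-D3(BJ)/def2-SVP. The transition state is early in both members. The varied group stands on C3, and the atom to look at next is that carbon. The charge on C3 at the transition state of the methoxy member, 0.06 e, is more positive than that at the transition state of the methyl member, -0.10 e. The other new bond is C5-C1, and it ends on the carbon that carries the nitro group. The charge on C1 at the transition state of the methoxy member, -0.13 e, is more positive than that at the transition state of the methyl member, -0.17 e. The remaining measures of the two transition states can be taken as one group. The two members are about the same in the mean share of their change in bond order that the two forming bonds have made, the charge on C5, the charge on C4 and the synchronicity, all at the transition state. Within the methoxy member, the two new bonds can be compared directly. C5-C1 and C3-C4 are about equally far along at the transition state of the methoxy member.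

The step ends at the products `CO[C@H:4]1[C@@H:3](C)[CH:2]=[CH:6][CH2:5][C@@H:1]1[N+](=O)[O-]` and `CO[C@H:4]1[C@@H:3](OC)[CH:2]=[CH:6][CH2:5][C@@H:1]1[N+](=O)[O-]`, each with a ring double bond between C2 and C6. The reaction energy in electronic energy between the separate, relaxed molecules of the two sides at ωB97M-V/def2-TZVP//B3LYP-D3(BJ)/def2-SVP in the gas phase for the methoxy member, -39.4 kcal/mol, is higher than that for the methyl member, -43.7 kcal/mol. Finally, the barrier in electronic energy above the separated molecules at B3LYP-D3(BJ)/def2-SVP in the gas phase for the methoxy member, 14.8 kcal/mol, is lower than that for the methyl member, 16.1 kcal/mol.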